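Isobutyl member: `CC(C)C[N+:9](=[CH2:3])[CH-:2]/[CH:7]=[CH:5]/C>>CC(C)C[N:9]1[CH2:3][C@H:5](C)[CH:7]=[CH:2]1`. 4-cyanophenyl member: `C/[CH:5]=[CH:7]/[CH-:2][N+:9](c1ccc(C#N)cc1)=[CH2:3]>>C[C@H:5]1[CH2:3][N:9](c2ccc(C#N)cc2)[CH:2]=[CH:7]1`. The two reactions drawn here belong to one class: read from left to right, each is a 1,5-electrocyclisation of a C-vinyl azomethine ylide.

A single group separates the two structures: N9 bears an isobutyl group in the isobutyl member and a 4-cyanophenyl group in the 4-cyanophenyl member. The isobutyl group is attached through its methylene carbon, the 4-cyanophenyl group through the ring carbon para to the cyano group. The remainder of each reactant is the same open chain. N9 carries a formal positive charge and is double-bonded to a methylene end, C3. Its other chain neighbour, C2, carries a formal negative charge and is joined to C7, and C7 is double-bonded to C5, which bears a methyl group. In both members C3-C5 forms, and no bond breaks as drawn. In the same step, C2-C7 rises to a double bond, while C7-C5 and N9-C3 each drop to a single bond. The varied group stands on N9, an atom that keeps the same three neighbours and lies next to C3, one end of the new bond. Each product is a neutral five-membered ring holding one nitrogen and one carbon-carbon double bond. In that ring, C5 is a stereocentre bearing the methyl group.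

Both kinds of energy rest on the geometries computed at B3LYP-D3(BJ)/def2-SVP, and the harmonic frequencies are computed there too; the numbers compared are barriers at B3LYP-D3(BJ)/def2-SVP in the gas phase; either member's barrier starts from the reactant at its lowest located minimum; a gap is called only where it is larger than 1.0 kcal/mol; the free energies are for 298.15 K, each molecule taken as an ideal gas at 1 atm. The isobutyl member's barrier stands at 11.3 kcal/mol and the 4-cyanophenyl member's at 8.4 kcal/mol in electronic energy; the gap is 2.9 kcal/mol, and the lower barrier is the 4-cyanophenyl member's. In free energy the calculation gives 12.3 kcal/mol for the isobutyl member and 9.6 kcal/mol for the 4-cyanophenyl member: the two lie 2.7 kcal/mol apart, and the 4-cyanophenyl member has the lower barrier. The isobutyl member's barrier moves by +1.0 kcal/mol from electronic energy to free energy, the 4-cyanophenyl member's by +1.2 kcal/mol; the gap between the two, counted as the 4-cyanophenyl member's barrier less the isobutyl member's, changes from -2.9 kcal/mol to -2.7 kcal/mol, by 0.2 kcal/mol. Among 154 counted pairs that 112 reactions of the class form, the sizes of the moves have these medians: 0.3 kcal/mol for a barrier, 0.3 kcal/mol for a gap; for eight of ten gaps the move is 0.5 kcal/mol or less; taken over the 79 pairs whose gap is called in electronic energy: the same order in free energy in 75, the other order in none, too close to call in 4; this pair is one of those counted. For a further pair of this class, the gap in free energy is estimated as the gap in electronic energy, plus or minus 0.5 kcal/mol in eight cases of ten; a barrier by itself moves by 0.3 kcal/mol in the median, no further than a gap (0.3 kcal/mol); how true the harmonic treatment is lies outside these numbers. For this pair the gap's move is 0.2 kcal/mol: within the 0.5 kcal/mol that covers eight cases of ten; the 4-cyanophenyl member has the lower barrier in electronic energy and in free energy alike: the order holds.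

How often such an estimate holds was counted on some computed cases of the class; for further cases it may hold less often.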